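Which bonds have to be made and which have to change in `C=CC[N+:5](=[CH2:2])[O-:6].CC(=O)N(C)[CH:7]=[CH2:3]>>C=CC[N:5]1[CH2:2][C@H:7](N(C)C(C)=O)[CH2:3][O:6]1`? I read the two sides. Two new bonds form: C2-C7 and O6-C3. C2 is the methylene carbon on N5 in the left molecule, and O6 is the oxygen on that same nitrogen. C7 is the vinyl carbon that carries the amide nitrogen, and C3 is the terminal methylene carbon. C2-N5 drops to a single bond. C7-C3 drops to a single bond. The allyl group stays on N5 in the product. The amide group stays on C7. I walk round the new ring on the right: N5, C2, C7, C3, O6, and back to N5. On the left N5 carries a formal positive charge and O6 a formal negative charge. On the right both atoms are neutral.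

As drawn, from left to right, this step is a 1,3-dipolar cycloaddition of a nitrone to an alkene.

Now the saddle point between these two sides. It was found at B3LYP-D3(BJ)/def2-SVP, and the minima on both sides were optimised at that level too. At the saddle point the reacting atoms form a ring of five atoms, and the shape is exo. Every other level here is a single point on those optimised structures. I have three such levels to work through. What does each one do to the barrier? How high is the barrier at each?

What follows is electronic energy at B3LYP-D3(BJ)/def2-SVP in the gas phase, with each barrier counted from the separated molecules, wherever nothing else is named.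

I take the shifts before the barriers. I begin with M06-2X/6-311+G(d,p). In electronic energy in the gas phase, the change from B3LYP-D3(BJ)/def2-SVP to M06-2X/6-311+G(d,p)//B3LYP-D3(BJ)/def2-SVP raises the barrier, counted from the separated molecules, by 3.2 kcal/mol. Next I keep that functional and take the other basis set, M06-2X/6-31G(d). In electronic energy in the gas phase, the change from B3LYP-D3(BJ)/def2-SVP to M06-2X/6-31G(d)//B3LYP-D3(BJ)/def2-SVP moves the barrier, counted from the separated molecules, by 0.4 kcal/mol: the two values count as about the same. The third level is ωB97M-V/def2-TZVP. In electronic energy in the gas phase, the change from B3LYP-D3(BJ)/def2-SVP to ωB97M-V/def2-TZVP//B3LYP-D3(BJ)/def2-SVP raises the barrier, counted from the separated molecules, by 4.6 kcal/mol.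

Now the barriers themselves, in that same order. On the geometries optimised at B3LYP-D3(BJ)/def2-SVP, the saddle point's and those of the minima on both sides, the barrier in electronic energy above the separated molecules in the gas phase comes to 12.5 kcal/mol at B3LYP-D3(BJ)/def2-SVP, 15.7 kcal/mol at M06-2X/6-311+G(d,p), 12.9 kcal/mol at M06-2X/6-31G(d) and 17.1 kcal/mol at ωB97M-V/def2-TZVP.

The product end of the step remains. What separates the two reactants from the ring on the right? I start again at the level of the geometry, with a -25.2 kcal/mol reaction energy in electronic energy between the separate, relaxed molecules of the two sides at B3LYP-D3(BJ)/def2-SVP in the gas phase. Next comes a -29.7 kcal/mol reaction energy in electronic energy between the separate, relaxed molecules of the two sides at M06-2X/6-311+G(d,p)//B3LYP-D3(BJ)/def2-SVP in the gas phase. Then I write down a -35.8 kcal/mol reaction energy in electronic energy between the separate, relaxed molecules of the two sides at M06-2X/6-31G(d)//B3LYP-D3(BJ)/def2-SVP in the gas phase. The fourth value is a -29.2 kcal/mol reaction energy in electronic energy between the separate, relaxed molecules of the two sides at ωB97M-V/def2-TZVP//B3LYP-D3(BJ)/def2-SVP in the gas phase.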